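`O=[C:6]=[C:8](F)F.C[Si](C)(C)[C:4]#[C:9]C(F)(F)F`

We change one group and nothing else: the substituent on C4 is trimethylsilyl in one member and dimethoxymethyl in the other. Let us put both on the board. The trimethylsilyl member is `O=[C:6]=[C:8](F)F.C[Si](C)(C)[C:4]#[C:9]C(F)(F)F>>C[Si](C)(C)[C:4]1=[C:9](C(F)(F)F)[C:6](=O)[C:8]1(F)F`, and the dimethoxymethyl member is `O=[C:6]=[C:8](F)F.COC(OC)[C:4]#[C:9]C(F)(F)F>>COC(OC)[C:4]1=[C:9](C(F)(F)F)[C:6](=O)[C:8]1(F)F`. The partner `O=[C:6]=[C:8](F)F` is common to both, and the trifluoromethyl group stays on C9 throughout. Reading the drawings, we see that C8-C4 forms and C6-C9 forms. Each product holds a new ring of four atoms. The varied group sits directly on C4, an atom that gains a bond, so the change stands right at a reacting centre.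

That leaves us with some open questions. What does this one substitution do to the barrier? Which of the two new bonds has come further at each transition state? What charge sits on the carbon that carries the group, and on the carbon joining it? Where does each step end?

We begin with the barrier. What follows is electronic energy at ωB97M-V/def2-TZVP on geometries from B3LYP-D3(BJ)/def2-SVP in the gas phase, with each barrier counted from the complex of the two partners, wherever nothing else is named. In the calculation, going from the dimethoxymethyl member to the trimethylsilyl member lowers the barrier in electronic energy above the complex of the two partners at ωB97M-V/def2-TZVP//B3LYP-D3(BJ)/def2-SVP in the gas phase by 3.3 kcal/mol, from 14.1 kcal/mol to 10.8 kcal/mol.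

Now we look at each member's transition state. By bond order is meant the Wiberg bond order in the IAO basis, by charge the IAO charge, at B3LYP-D3(BJ)/def2-SVP. We take C8-C4, the bond at the substituted carbon, and set it beside C6-C9. C6-C9 is further along than C8-C4 at the transition state of the dimethoxymethyl member, and at the transition state of the trimethylsilyl member, C6-C9 is further along than C8-C4. As for the place of the saddle point on the path, the transition state is early in both members.

Next we turn to the two ends of C8-C4. At the substituted end, the charge on C4 at the transition state of the dimethoxymethyl member, 0.07 e, is more positive than that at the transition state of the trimethylsilyl member, -0.20 e. At the other end, the charge on C8 at the transition state of the trimethylsilyl member, 0.38 e, is more negative than that at the transition state of the dimethoxymethyl member, 0.41 e. For the remaining features, the two members are about the same in the mean share of their change in bond order that the two forming bonds have made, the charge on C6, the charge on C9 and the synchronicity, all at the transition state.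

Then we follow each path down to its product. The reaction energy in electronic energy between the minima at the two ends of the path at ωB97M-V/def2-TZVP//B3LYP-D3(BJ)/def2-SVP in the gas phase for the dimethoxymethyl member, -70.2 kcal/mol, is lower than that for the trimethylsilyl member, -64.9 kcal/mol.

One last look at the same two saddle points, on the energies of the geometry calculation itself: the dimethoxymethyl member has a barrier of 11.3 kcal/mol in electronic energy above the complex of the two partners at B3LYP-D3(BJ)/def2-SVP in the gas phase for the dimethoxymethyl member, and the trimethylsilyl member has a barrier of 8.1 kcal/mol in electronic energy above the complex of the two partners at B3LYP-D3(BJ)/def2-SVP in the gas phase for the trimethylsilyl member.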